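`C[C:2]1=[C:9](c2ccc(C#N)cc2)[CH2:1][C:5](=[O:4])[CH2:6]1`

The two bonds that have to break are C1-C5 and C6-C5, in `C[C:2]1=[C:9](c2ccc(C#N)cc2)[CH2:1][C:5](=[O:4])[CH2:6]1>>C[C:2]([C:9](c1ccc(C#N)cc1)=[CH2:1])=[CH2:6].[C-:5]#[O+:4]`. As drawn, from left to right, this step is a cheletropic loss of carbon monoxide from a cyclic ketone to a diene.

The reactant `C[C:2]1=[C:9](c2ccc(C#N)cc2)[CH2:1][C:5](=[O:4])[CH2:6]1` is a five-membered ring ketone that also holds one carbon-carbon double bond. Its carbonyl carbon C5 stands between two methylene carbons, C1 and C6. The ring double bond joins C9 and C2. C9 carries a benzene ring with a cyano group para to the point of attachment, and C2 carries a methyl group. C1 is attached to the aryl-bearing carbon and C6 to the methyl-bearing carbon, so the two bonds to C5 lie on different sides of the ketone and are not equivalent as drawn.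

The product side has two molecules. One is `[CH2:6]=[C:2](C)[C:9](=[CH2:1])c1ccc(C#N)cc1`, an open-chain diene whose four-carbon backbone runs C1, C9, C2, C6, with methylene ends at C1 and C6. The other is `[C-:5]#[O+:4]`, carbon monoxide, made up of C5 and O4 alone and drawn with a formal negative charge on C5 and a formal positive charge on O4.

No new link joins two atoms that were apart in the reactant. C1-C9 rises to a double bond, and C2-C6 rises to a double bond. C9-C2 drops to a single bond. C5-O4, a double bond in the ketone, is drawn as a triple bond in carbon monoxide.

The class is one in which one molecule becomes two; each reaction energy is the difference between the separate, relaxed molecules of the two sides: what the product side has, less what the reactant side has; geometries, harmonic frequencies and energies are all computed at B3LYP-D3(BJ)/def2-SVP in the gas phase; 298.15 K, every species an ideal gas at 1 atm. In electronic energy the reaction energy is 32.5 kcal/mol, in free energy 18.2 kcal/mol: this step's correction comes to -14.3 kcal/mol. One molecule ends as two, so vibration has turned into free motion: the entropy term alone comes to -11.9 kcal/mol; beside the entropy term stands -2.4 kcal/mol of zero-point energy and thermal enthalpy. Leaving the class aside and counting all 8,144 computed steps in which one molecule becomes two, none larger than 24 non-hydrogen atoms, the corrections have their median at -15.1 kcal/mol; -17.1 kcal/mol to -13.3 kcal/mol holds four in five; so a step of no known class is estimated by its electronic reaction energy less 15.1 kcal/mol, with 2.0 kcal/mol as the margin. The margin is too narrow for some kinds of splitting, though, which take off about 18 kcal/mol. Set apart as this class, 454 counted steps show a median correction of -14.8 kcal/mol, with -15.3 kcal/mol to -14.1 kcal/mol for four in five; this step's own correction lies inside that range. The finer rule puts the reaction energy in free energy of a further step of the class at its electronic reaction energy less 14.8 kcal/mol, margin 0.7 kcal/mol, that range's farthest reach from its median; the margins told here describe the correction's spread, not the reaction energy's accuracy. The coarser rule, worked on this step, gives 17.4 kcal/mol where the calculation has 18.2 kcal/mol: 0.8 kcal/mol apart, inside the coarser rule's margin of 2.0 kcal/mol. By the class's rule the estimate is 32.5 kcal/mol less 14.8 kcal/mol, or 17.7 kcal/mol: a gap of 0.5 kcal/mol to the computed 18.2 kcal/mol, inside that rule's margin of 0.7 kcal/mol; here the class's rule comes nearer. This step's electronic reaction energy is better taken from ωB97M-V/def2-TZVP, which on the same geometries gives +26.4 kcal/mol.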